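Look at this case the way the forecaster had to. It had the structures, the bonds that change, the level and the medium in front of it, and it had no number from the calculation at all. Here is the drawing it worked from: `C[S@@:5](=O)[O:4][CH2:9][C:8](C(=O)C(F)(F)F)=[CH2:6]>>C[S@:5](=O)([CH2:6][C:8](C(=O)C(F)(F)F)=[CH2:9])=[O:4]`.

What can you read off that drawing? On the left, S5 carries a methyl group and a doubly bonded oxygen, and it is linked through O4 to the methylene carbon C9. C9 sits on C8. C8 carries the trifluoroacetyl group and is joined by a double bond to the terminal carbon C6. On the right, S5 holds C6 and two doubly bonded oxygens, and C9 has become the terminal alkene carbon. So the C6-S5 bond forms and the C9-O4 bond breaks. C6-C8 drops to a single bond, C8-C9 rises to a double bond, and O4-S5 gains double-bond character.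

The step drawn here, read from left to right, is a [2,3] rearrangement of an allyl sulfinate to an allyl sulfone.

What would you make of that with only the structures to go on? The forecaster reasoned that S5 would attack C6 through its lone pair and that C9-O4 would break in the same motion. The forecaster pictured a ring of five atoms at the transition state. The forecaster argued that the trifluoroacetyl group on C8 would help the attack on C6. It reasoned that the same group would ease the breaking of the carbon-oxygen bond as well. The forecaster concluded that both effects should keep the barrier down. The forecaster assumed that a cyclic reorganisation of bonds in the gas phase would still cost some energy. For the geometry, the forming carbon-sulfur bond should still be long compared with its final value. The breaking bond should likewise be stretched at that point. The forecaster judged that making and breaking would be fairly balanced, and that the transition state would be central.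

Now let us turn to the calculation. The level is ωB97M-V/def2-TZVP//B3LYP-D3(BJ)/def2-SVP in the gas phase and the energies are given in electronic energy, unless something else is named; a barrier is counted from the reactant at its lowest located minimum. Start with the two ends of the path, where the calculation has a reaction energy of -11.5 kcal/mol in electronic energy between the separate, relaxed molecules of the two sides at ωB97M-V/def2-TZVP//B3LYP-D3(BJ)/def2-SVP in the gas phase.

And how high is the climb between them? On the geometries optimised at B3LYP-D3(BJ)/def2-SVP, the saddle point's and those of the minima on both sides, the barrier in electronic energy above the reactant at its lowest located minimum in the gas phase comes to 30.3 kcal/mol at B3LYP-D3(BJ)/def2-SVP, 28.9 kcal/mol at B3LYP/6-31G(d), 27.4 kcal/mol at M06-2X/def2-TZVP, 24.0 kcal/mol at ωB97X-D/def2-TZVP and 26.1 kcal/mol at ωB97M-V/def2-TZVP. The blind forecast of 22.0 kcal/mol for the barrier in electronic energy above the reactant at its lowest located minimum at ωB97M-V/def2-TZVP//B3LYP-D3(BJ)/def2-SVP in the gas phase came out 4.1 kcal/mol too low.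

What does a surrounding medium do to that climb? Going from the gas phase to the SMD (solvation model based on density) continuum model of toluene at B3LYP-D3(BJ)/def2-SVP, in electronic energy, lowers the barrier, counted from the reactant at its lowest located minimum, by 1.7 kcal/mol. Going from the gas phase to the SMD (solvation model based on density) continuum model of acetonitrile at B3LYP-D3(BJ)/def2-SVP, in electronic energy, lowers the barrier, counted from the reactant at its lowest located minimum, by 3.2 kcal/mol.

Next comes the geometry, one bond at a time. For the forming bond you have C6-S5 measuring 1.84 Å at the product end of the path and C6-S5 measuring 2.07 Å at the transition state. The forecast of 2.40 Å for C6-S5 came out 0.33 Å too long.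

Then take the breaking bond, where you have C9-O4 measuring 1.43 Å at the reactant end of the path and C9-O4 measuring 1.73 Å at the transition state. The forecast of 2.00 Å for C9-O4 came out 0.27 Å too long.

What about the bonding at the saddle point? Bond orders are Wiberg bond orders in the IAO basis and charges are IAO charges, at B3LYP-D3(BJ)/def2-SVP. The two drawn bonds show C6-S5 with a bond order of 0.53 at the transition state and C9-O4 with a bond order of 0.59. The remaining bonds of the ring show C8-C9 with a bond order of 1.22, O4-S5 with a bond order of 0.92 and C6-C8 with a bond order of 1.24.

Where does the charge go? The sulfur atom has S5 with a charge of 1.23 e at the reactant end of the path and S5 with a charge of 1.64 e at the transition state. Its neighbour has O4 with a charge of -0.56 e at the reactant end of the path and O4 with a charge of -0.67 e at the transition state.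

What moves as the molecule crosses the saddle point? The optimised structure has a single imaginary frequency of 396i cm-1. Of the stretching of the two forming and breaking bonds in the imaginary mode, C9-O4 makes up 92%.

Now follow the whole route. The path has a single stage, and along the path C6-S5 changes before C9-O4.

How far along are the two bonds at the saddle point? C6-S5 stands at 71% of its change in bond order at the transition state, and C9-O4 stands at 38% of its change in bond order. So making and breaking are less balanced than the forecaster expected, with making ahead. The two forming and breaking bonds have made 54% of their change in bond order on average. The blind forecast that the transition state would be central holds: this is a central transition state.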